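Which bonds does the step `C/[N+:6]([O-:9])=[CH:7]/C1CC1.N#CC[CH:1]=[CH2:8]>>C[N:6]1[O:9][CH2:8][C@H:1](CC#N)[C@H:7]1C1CC1` make and lose, and what margin belongs on a further step of its class?

In the first reactant, `C/[N+:6]([O-:9])=[CH:7]/C1CC1`, N6 carries a methyl group, the formal positive charge and O9, which bears the formal negative charge; N6 is double-bonded to C7, and C7 carries one hydrogen and a cyclopropyl group. The second reactant, `N#CC[CH:1]=[CH2:8]`, has a double bond between C1 and C8: C1 carries one hydrogen and a cyanomethyl group, and C8 is a methylene end with two hydrogens.

The step drawn here, read from left to right, is a 1,3-dipolar cycloaddition of a nitrone to an alkene.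

The product, `C[N:6]1[O:9][CH2:8][C@H:1](CC#N)[C@H:7]1C1CC1`, is one molecule with a ring of five atoms, joined in the order N6, O9, C8, C1, C7 and back to N6. Two bonds form: C7-C1 joins the carbon bearing the cyclopropyl group to the carbon bearing the cyanomethyl group, and O9-C8 joins the oxygen to the methylene end. C7-N6 drops to a single bond, and C1-C8 drops to a single bond. The formal charges on N6 and O9 are gone. C1 and C7 are stereocentres in the product, each drawn with a defined configuration.

The geometries come from B3LYP-D3(BJ)/def2-SVP and stay the same at both levels; the comparison is of electronic energies in the gas phase; reaction energies are differences between the separate, relaxed molecules of the two sides. The reaction energy of this step is -29.7 kcal/mol at B3LYP-D3(BJ)/def2-SVP, -32.8 kcal/mol at ωB97M-V/def2-TZVP, a shift of -3.1 kcal/mol. Within the class, over 482 counted steps, the median shift is -3.8 kcal/mol and eight of ten fall between -6.0 kcal/mol and -2.4 kcal/mol; among those counted, this step lies inside that span. On a further step of the class, the reaction energy at ωB97M-V/def2-TZVP is estimated as the one at B3LYP-D3(BJ)/def2-SVP less 3.8 kcal/mol, give or take 2.2 kcal/mol, that span's farthest reach from its median; the margin is on the shift between the two levels alone, not on how accurate either level is. For this step the rule yields -29.7 kcal/mol less 3.8 kcal/mol, that is -33.5 kcal/mol; at ωB97M-V/def2-TZVP the calculation gives -32.8 kcal/mol; 0.7 kcal/mol apart, inside the margin.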